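`O=[C:3]1[CH:5]=[C:2](c2ccoc2)[C@@H:6]1F`

Start with what hangs on the reacting carbons. C6 carries a fluorine and a hydrogen, and it is a stereocentre as drawn. C2 carries a furan ring, joined through a furan carbon that has no bond of its own to the furan oxygen. C3 carries the carbonyl oxygen. C5 carries one hydrogen.

The starting material, `O=[C:3]1[CH:5]=[C:2](c2ccoc2)[C@@H:6]1F`, is a four-membered carbon ring with a ketone and one double bond in it. Going round the ring from the carbonyl carbon, C3 is bonded to C5, C5 to C2 by the double bond, C2 to C6, and C6 back to C3. The fluorine-bearing carbon therefore stands between the carbonyl carbon and the furan-bearing carbon, and the hydrogen-bearing C5 closes the other side of the ring.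

The ring opens at one place: C3-C6 breaks. In the same step C3-C5 rises to a double bond, C2-C6 rises to a double bond, and C5-C2 drops to a single bond. One molecule goes to one molecule, and no atom picks up a new partner. The product is the open chain `O=[C:3]=[CH:5]/[C:2](c1ccoc1)=[CH:6]\F`.

Every group can be traced along that chain. C3 stands at one end with its oxygen. C5 comes next and still has its hydrogen. C2 still has the furan ring, now as a branch in the middle of the chain. C6 stands at the far end with its fluorine and its hydrogen. It is a stereocentre no longer but an alkene carbon, drawn with the fluorine cis to C5. None of the bonds inside the furan ring changes as drawn.

59 reactions that we have computed ourselves make up a card of this reaction's class: each, as drawn, an electrocyclic ring opening of a cyclobutenone to a vinylketene, each with a path that joins its two ends; all of them have an aryl or hetaryl group as their varied group. Energies are electronic energies at ωB97M-V/def2-TZVP//B3LYP-D3(BJ)/def2-SVP in the gas phase; a barrier counts from the minimum at the reactant end of the path. The card's barriers have a median of 29.2 kcal/mol; eight of ten lie between 24.1 kcal/mol and 37.2 kcal/mol. The card's test on itself: each member is left out in turn and given the median of the others; the mean absolute error is 4.5 kcal/mol, and 20% of the estimates lie within two kcal/mol. For this reaction the estimate, the median of the other members, is 29.1 kcal/mol. The barrier from the calculation itself is 36.9 kcal/mol. This barrier lies inside the span in which eight of ten of the card's barriers lie. The estimate is 7.8 kcal/mol too low; this miss is larger than the card's mean error, 4.5 kcal/mol. At the saddle point, C3-C6 measures 2.11 Å to 2.17 Å in eight of ten of the card's reactions, 2.13 Å by the card's estimate and 2.12 Å in the calculation. As judged by how far its bonds have changed, the saddle point is central.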